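Looking at `N[O:3][CH3:7]` and `CO[C:4]#[N:5]` on the board, the forecaster thought at once of a four-centre exchange. The forecaster pictured an oxygen adding to the cyano carbon while the methyl group would be handed to the nitrogen. The whole step is `N[O:3][CH3:7].CO[C:4]#[N:5]>>CO/[C:4](=[N:5]/[CH3:7])[O:3]N`, and the product is `C/N=C(/OC)ON`.

Let us read the drawing ourselves. In the reactant C7 is the methyl carbon on O3, and O3 also carries the amino group. In the other reactant C4 and N5 are joined by a triple bond, and C4 bears a methoxy group. Between the reactant picture and the product picture, C7-N5 forms, O3-C4 forms, and C7-O3 breaks. The drawn C4-N5 triple bond is a double bond in the product. The four atoms O3, C4, N5 and C7 make up a ring of four at the saddle point.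

What did the forecaster make of that ring? The forecaster reasoned that a migrating methyl carbon in so tight a ring could not take up the linear backside arrangement it would want for a substitution. It reasoned that a methyl group on oxygen would be a poor leaving group, and that the nitrile nitrogen should be a weak acceptor for it. The forecaster argued that the two changes at the methyl carbon and the new carbon-oxygen bond would have to advance jointly around the ring, so the barrier was expected to be high. For the geometry, the forecaster pictured the methyl carbon sitting between oxygen and nitrogen with both partial bonds long, and it thought that the forming one would be somewhat the longer of the two. The forecaster judged that both methyl bonds should be partly made and partly broken, and that the energy released would not pull the structure toward either side. A central transition state was therefore expected.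

Now we turn to the geometry of the saddle point, where the calculation gives C7-N5 at 2.36 Å and O3-C4 at 1.53 Å and C7-O3 at 1.97 Å at the transition state. Before we talk about bond orders we fix what they mean: the charges are IAO charges and the bond orders are of Wiberg's kind, in the IAO basis, at B3LYP-D3(BJ)/def2-SVP on the data set's geometries. Around the ring the calculation gives C7-N5 with a bond order of 0.38 at the transition state, O3-C4 with a bond order of 0.70 and C7-O3 with a bond order of 0.41. The former triple bond appears as C4-N5 with a bond order of 2.11. On how far each new bond has come: C7-N5 has made 38% of its change in bond order, and O3-C4 has made 70% of its change in bond order. For the bond that breaks, C7-O3 has made 59% of its change in bond order. Over the ring, on average the three forming and breaking bonds stand at 55% of their change in bond order.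

Next we need energies, and a convention for them: barriers are counted from the separate reactants, each as the data set optimised it on its own; unless something else is named they are given in electronic energy, in the gas phase, at B3LYP-D3/TZVP. The energies are the RGD1 data set's own, at B3LYP-D3/TZVP; the set assigned the saddle point to this reaction with a trained classifier and reports no path followed from it at a DFT level; bond orders and charges are ours, at B3LYP-D3(BJ)/def2-SVP on the data set's geometries. For the climb the calculation gives a 59.3 kcal/mol barrier in electronic energy at B3LYP-D3/TZVP in the gas phase (above the separate reactants, each as the data set optimised it on its own). For the balance of the two sides it gives a reaction energy of -27.7 kcal/mol in electronic energy at B3LYP-D3/TZVP in the gas phase (between the molecules of the two sides, each as the data set optimised it on its own). For the way back we find a reverse barrier in electronic energy at B3LYP-D3/TZVP in the gas phase (above the product as the data set optimised it on its own) that comes to 87.0 kcal/mol.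

Now we go down the board item by item. On the barrier: the blind forecast of 50.0 kcal/mol for the barrier in electronic energy at B3LYP-D3/TZVP in the gas phase (above the separate reactants, each as the data set optimised it on its own) lies 9.3 kcal/mol under the calculated value. On the bond from the methyl carbon to nitrogen: the blind forecast of 2.10 Å for C7-N5 at the transition state is 0.26 Å shorter than the calculated value. On the bond from the methyl carbon to oxygen: the forecast of 1.95 Å for C7-O3 is 0.02 Å shorter than the calculated value and counts as a hit. On the position of the saddle point: the blind forecast that the transition state would be central holds: this is a central transition state.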